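`CC(=O)[C:9]#[N+:8][N-:6]C.N#C[C:5](C#N)=[CH2:4]`

C9-C5 and N6-C4 are the two bonds to be made, while C9-N8 goes from the triple bond drawn in the reactant to a double bond and C5-C4 drops to a single bond; no bond breaks outright. The whole change reads `CC(=O)[C:9]#[N+:8][N-:6]C.N#C[C:5](C#N)=[CH2:4]>>CC(=O)[C:9]1=[N:8][N:6](C)[CH2:4][C:5]1(C#N)C#N`. One reactant, `CC(=O)[C:9]#[N+:8][N-:6]C`, is an open chain of three reacting atoms, C9, N8 and N6, with a formal positive charge on N8 and a formal negative charge on N6. C9 is triply bonded to N8 and carries an acetyl group, attached through its carbonyl carbon. N6 carries a methyl group and no hydrogen. The other reactant, `N#C[C:5](C#N)=[CH2:4]`, has no formal charges as drawn. Its double bond joins C5 to C4. C5 carries two cyano groups, and C4 is an unsubstituted methylene end with two hydrogens.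

The product, `CC(=O)[C:9]1=[N:8][N:6](C)[CH2:4][C:5]1(C#N)C#N`, is a neutral five-membered ring of three carbons and two adjacent nitrogens. Going round it, the ring atoms run C9, N8, N6, C4, C5 and back to C9. The acetyl group stays on C9, now a ring carbon with a double bond to N8. The methyl group stays on N6, which has three single bonds and no formal charge. N8 carries no substituent on either side of the reaction, and its formal charge is gone. Both cyano groups stay on C5, a ring carbon with four carbon neighbours: C9, C4 and the two cyano carbons. C4 keeps its two hydrogens and lies in the ring between N6 and C5. The acetyl group and the cyano groups thus end on adjacent ring atoms, C9 and C5. The carbonyl of the acetyl group and the triple bonds of the two cyano groups are drawn unchanged on both sides.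

For this reaction's class there is a card, counted over 33 reactions that we computed ourselves; as drawn, each is a 1,3-dipolar cycloaddition of a nitrile imine to an alkene, and each has a path that joins its two ends; all of them are computed here along the path that bonds the substituted carbon of the alkene to the carbon end of the dipole, and pair a nitrile imine with a 1,1-disubstituted alkene, allene, a doubly activated cyclic alkene or a doubly activated open-chain alkene. Energies are electronic energies at ωB97M-V/def2-TZVP//B3LYP-D3(BJ)/def2-SVP in the gas phase; a barrier counts from the separated molecules. On the card the middle eight tenths of the barriers run from 3.4 kcal/mol to 11.7 kcal/mol, around a median of 7.8 kcal/mol. With each member left out in turn, the median of the others misses its barrier by 3.2 kcal/mol on the mean and comes within two kcal/mol for 39% of them. Made without this reaction, the estimate is 8.0 kcal/mol. Computed for this reaction itself, the barrier is 0.0 kcal/mol. Against the card's middle eight tenths this barrier lies under the span's lower end. The estimate is 8.0 kcal/mol too high; this miss is larger than the card's mean error, 3.2 kcal/mol. At the saddle point, C9-C5: between 2.29 Å and 2.45 Å in eight of ten of the card's reactions, 2.34 Å by the card's estimate, 2.61 Å in the calculation; N6-C4: between 2.18 Å and 2.43 Å in eight of ten of the card's reactions, 2.36 Å by the card's estimate, 2.05 Å in the calculation. The saddle point is early, judged by how far the bond changes have come.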